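`CC(=O)OC[C:6](=[CH2:2])[CH2:9][O:4][S@@:8](C)=O`

C2-S8 forms and C9-O4 breaks in the reaction `CC(=O)OC[C:6](=[CH2:2])[CH2:9][O:4][S@@:8](C)=O>>CC(=O)OC[C:6]([CH2:2][S@:8](C)(=O)=[O:4])=[CH2:9]`. As drawn, from left to right, this step is a [2,3] rearrangement of an allyl sulfinate to an allyl sulfone. In the reactant, S8 carries a methyl group and an oxo oxygen and is joined through O4 to the methylene carbon C9. C9 stands on the alkene carbon C6, whose double bond runs to the terminal methylene carbon C2. C6 also bears an acetoxymethyl group. S8 is a stereogenic centre as drawn. At the saddle point the reacting atoms form a ring of five atoms. C2-C6 drops to a single bond, C6-C9 rises to a double bond, and O4-S8 rises to a double bond. In the product, S8 bears C2, the methyl group and two oxo oxygens, O4 among them, and C9 is the new terminal methylene carbon. Geometries from B3LYP-D3(BJ)/def2-SVP; on them electronic energies in the gas phase, barriers from the reactant at its lowest located minimum. At B3LYP/def2-SVP this step's barrier is 36.1 kcal/mol, at B3LYP-D3(BJ)/def2-SVP 34.9 kcal/mol: a move by -1.2 kcal/mol. The 38 steps of its class computed alike show -1.1 kcal/mol in the median for that change, eight of ten between -2.2 kcal/mol and -0.3 kcal/mol: this step lies inside that span. A next step of this class computed alike: its barrier at B3LYP/def2-SVP plus the class's median, give or take 1.1 kcal/mol, is what to expect at B3LYP-D3(BJ)/def2-SVP: it held in eight of ten or more of these steps. With nothing added this step's barriers at B3LYP/def2-SVP and at B3LYP-D3(BJ)/def2-SVP lie 1.2 kcal/mol apart; adding the median gives 35.0 kcal/mol and leaves 0.1 kcal/mol: within the allowance. The 38 steps counted do not include this step.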